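On the left of `c1ccc([N+:6](=[CH2:9])[O-:4])cc1.FC(F)(F)[C:5]#[CH:7]>>FC(F)(F)[C:5]1=[CH:7][O:4][N:6](c2ccccc2)[CH2:9]1`, a phenyl ring sits on N6 and a trifluoromethyl group on C5. As drawn, from left to right, this step is a 1,3-dipolar cycloaddition of a nitrone to an alkyne.

What does each molecule bring? The nitrone `[CH2:9]=[N+:6]([O-:4])c1ccccc1` has its reacting atoms in a row: C9, N6 and O4. C9 is a methylene end, with two hydrogens and a double bond to N6. N6 carries the formal positive charge as well as the phenyl ring, and O4 carries the formal negative charge and is bonded to N6 alone. The alkyne `[CH:7]#[C:5]C(F)(F)F` offers C5 and C7, joined by a triple bond. C7 is the terminal carbon and bears one hydrogen, while C5 bears the trifluoromethyl group.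

Which atoms of the two molecules become joined? C9-C5 forms, linking the methylene end to the carbon with the trifluoromethyl group. O4-C7 forms, linking the oxygen to the terminal carbon. Two bonds form in all, and no atom leaves either molecule.

Which bonds already present differ between the two sides as drawn? C9-N6 drops to a single bond. C5-C7 drops to a double bond. N6-O4 is drawn as a single bond on both sides.

What is new in the product? The structure `FC(F)(F)[C:5]1=[CH:7][O:4][N:6](c2ccccc2)[CH2:9]1` holds a five-membered ring with oxygen and nitrogen as neighbours. N6 and O4 are neutral as drawn. N6 bears the phenyl ring, C5 bears the trifluoromethyl group, C7 bears its hydrogen and the ring oxygen, and C9 is now a ring methylene.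

Both barriers are electronic energies in the gas phase, counted from the complex of the two partners, on geometries from B3LYP-D3(BJ)/def2-SVP. A complex of the two molecules lies 9.2 kcal/mol below them at B3LYP-D3(BJ)/def2-SVP, and the saddle point 0.3 kcal/mol below them: counted from the separated molecules the barrier would be negative, so the barriers here count from the complex. The depth of the complex is no sharp number here: in a double-zeta basis close partners borrow each other's basis functions, and that lowers both the complex and the transition state by a few kcal/mol against the separated molecules.

This step's barrier reads 8.9 kcal/mol at B3LYP-D3(BJ)/def2-SVP and 11.8 kcal/mol at ωB97M-V/def2-TZVP, a move by +2.9 kcal/mol. Among the 230 steps of its class computed alike the median move is +2.4 kcal/mol; between +0.8 kcal/mol and +3.4 kcal/mol lie eight of ten: this step lies inside that span. What to allow for on a next step of this class computed alike: 1.6 kcal/mol around the barrier at B3LYP-D3(BJ)/def2-SVP with the class's median added, as in eight of ten or more of these steps. For this step the sum is 11.3 kcal/mol and the barrier at ωB97M-V/def2-TZVP 11.8 kcal/mol: 0.5 kcal/mol apart, within the allowance; without the median added the miss is 2.9 kcal/mol; this step is itself among the 230 steps counted.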